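`C[C@@H:8]1C(=O)[NH:6][CH2:1]1`

Which bonds are made and broken when this four-membered ring opens?

The bonds to look for are C8-H1, C1-H1 and C8-C1, in the reaction as drawn: `C[C@@H:8]1C(=O)[NH:6][CH2:1]1>>C[CH2:8]C(=O)[NH+:6]=[CH-:1]`.

This step is classed by the bonds that change in it: a carbon-hydrogen bond forms, a carbon-carbon bond breaks, a carbon-hydrogen bond breaks and a carbon-nitrogen single bond becomes a double bond; the other members are steps that start from one molecule, taken from two public data sets and computed anew, that share this pattern. Of a structure only the changing bonds, and which of them have an atom in common, decide on membership; 10 non-hydrogen atoms is the largest member's size.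

Start with the reactant, a neutral four-membered cyclic amide. Its ring runs from C8 to the carbonyl carbon, on to N6, on to C1 and back to C8. C8 carries a methyl group and one hydrogen, and it is a stereocentre. N6 carries one hydrogen. C1 is a methylene carbon, and H1 is one of its two hydrogens. In the step, C1-H1 breaks and C8-H1 forms. C8-C1 breaks in the same step, and the four-membered ring opens. At the saddle point H1, C1 and C8 form a ring of three atoms, and N6 lies outside it. The product is an open chain. C8 is now a methylene carbon between the methyl group and the carbonyl carbon, with the former H1 as its new hydrogen. C1-N6 rises to a double bond. N6 now bears a formal positive charge, and C1 bears one hydrogen and a formal negative charge.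

Measured from the minimum at the reactant end of the path, the two barriers share one level, B3LYP-D3(BJ)/def2-SVP in the gas phase, which also gave geometries and harmonic frequencies; in this class one molecule passes through the saddle point. Zero-point energy is what a molecule's vibrations keep at absolute zero; a barrier takes in its change from starting point to saddle point. This step's barrier goes from 85.7 kcal/mol in electronic energy to 81.9 kcal/mol with zero-point energy: by -3.8 kcal/mol. Among 89 steps of this class the correction runs from -5.6 kcal/mol to -4.2 kcal/mol in four cases of five, with -5.0 kcal/mol as its median; the step told here lies over that range. A margin of 0.8 kcal/mol around the electronic barrier less 5.0 kcal/mol took in at least four in five of these steps: keep it for a further step. Here: 85.7 kcal/mol less 5.0 kcal/mol leaves 80.7 kcal/mol, against 81.9 kcal/mol computed: 1.2 kcal/mol apart, outside the margin.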